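Groups at the reacting atoms, read straight off the drawing `O=[C:5]=[CH2:8].FC[C:1]#[CH:6]>>O=[C:5]1[CH2:8][C:1](CF)=[CH:6]1`: the fluoromethyl group sits on C1, one hydrogen on C6, two hydrogens on C8, and the oxygen on C5. The step drawn here, read from left to right, is a [2+2] cycloaddition of a ketene with an alkyne to a cyclobutenone.

The ketene `[CH2:8]=[C:5]=O` is a chain of three heavy atoms: oxygen, C5, C8. C5 has double bonds to both the oxygen and C8, and it bears no hydrogen. C8 is a methylene end. The alkyne `[CH:6]#[C:1]CF` has its triple bond between C1 and C6. C6 is the terminal carbon of that triple bond. C1 is the inner one, joined to the methylene carbon that holds the fluorine. That fluorine-bearing carbon carries no label: it is a neighbour of a reacting atom and takes no new bond in the drawing, and the fluorine stays on it from left to right.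

Now the pairing. The methylene end of the ketene, C8, joins the substituted alkyne carbon, C1, and the central ketene carbon, C5, joins the terminal alkyne carbon, C6. Two bonds form: C8-C1 and C5-C6. C8-C5 drops to a single bond. C6-C1 drops from a triple bond to a double bond. The carbon-oxygen bond of the ketene stands as a double bond on both sides of the drawing.

New on the right is a four-membered ring, closed by those two bonds, with a ring carbonyl at C5 and the fluoromethyl group on the ring's double bond at C1.

Gas phase, electronic energies, barriers from the separated molecules; the geometries come from B3LYP-D3(BJ)/def2-SVP. The barrier of this step: 24.2 kcal/mol at B3LYP-D3(BJ)/def2-SVP; 31.0 kcal/mol at ωB97M-V/def2-TZVP; the move, +6.8 kcal/mol. Of its class 51 steps are computed alike: for them that move has a median of +6.7 kcal/mol, and eight of ten lie between +5.7 kcal/mol and +7.8 kcal/mol: this step lies inside that span. For a next step of this class computed alike: add the class's median to the barrier at B3LYP-D3(BJ)/def2-SVP and allow for 1.1 kcal/mol: in eight of ten or more of these steps the sum lay that near the barrier at ωB97M-V/def2-TZVP. This step's own sum, 30.9 kcal/mol, misses its barrier at ωB97M-V/def2-TZVP by 0.1 kcal/mol: within the allowance; without the median added the miss is 6.8 kcal/mol; this step is itself among the 51 steps counted.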